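Start with what the drawing of `Clc1ccc([C:5]2=[CH:4][CH:7]=[CH:9][C@H:2]2[SiH3:8])cc1` allows one to say. The five-membered ring holds a single saturated carbon, C2, and that carbon bears the silyl group and a hydrogen. C2 has two ring neighbours. One is C9, a plain methine of the diene. The other is C5, which carries the para-chlorophenyl group. The drawing alone says that much, and the next thing to ask is where the silicon can go.

It has two places to go, one on each side of C2. Path 1 is `Clc1ccc([C:5]2=[CH:4][CH:7]=[CH:9][C@H:2]2[SiH3:8])cc1>>Clc1ccc([C:5]2=[CH:2][C@H:9]([SiH3:8])[CH:7]=[CH:4]2)cc1`. Here the Si8-C9 bond forms and Si8-C2 breaks. C2-C5 rises to a double bond and C7-C4 rises to a double bond, while C9-C7 drops to a single bond and C4-C5 drops to a single bond. Path 2 is `Clc1ccc([C:5]2=[CH:4][CH:7]=[CH:9][C@H:2]2[SiH3:8])cc1>>Clc1ccc([C@@:5]2([SiH3:8])[CH:2]=[CH:9][CH:7]=[CH:4]2)cc1`. Here the Si8-C5 bond forms and Si8-C2 breaks. C2-C9 rises to a double bond and C4-C7 rises to a double bond, while C5-C4 drops to a single bond and C7-C9 drops to a single bond. What do the two products have in common? Each is again a five-membered ring with a diene and one saturated carbon. That carbon is C9 in `[SiH3:8][C@@H:9]1[CH:7]=[CH:4][C:5](c2ccc(Cl)cc2)=[CH:2]1`, and C5 stays in the diene with its aryl group. It is C5 in `[SiH3]C1(c2ccc(Cl)cc2)C=CC=C1`, which then carries both the silyl and the aryl group.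

What should one expect from these structures alone? The difference would lie at the receiving carbon. The forecaster reasoned that silicon on path 1 would meet an open, unsubstituted carbon and end on an ordinary secondary centre. On path 2 it would have to land on C5 and share that carbon with the aryl ring. The forecaster argued that the path 2 product would lose the conjugation of the aryl ring with the diene. The transition state of path 2 should already begin to feel that loss, with the silyl group packed against the aryl ring. The forecaster expected that path 1 would have the lower barrier, and that a clear gap would separate the two paths.

Energies are given in electronic energy at ωB97M-V/def2-TZVP//B3LYP-D3(BJ)/def2-SVP in the gas phase, unless something else is named, and a barrier is counted from the reactant at its lowest located minimum. On the order of the two barriers, the blind forecast that path 1 would have the lower barrier holds: the barrier in electronic energy above the reactant at its lowest located minimum at ωB97M-V/def2-TZVP//B3LYP-D3(BJ)/def2-SVP in the gas phase on path 1, 12.6 kcal/mol, is lower than that on path 2, 14.5 kcal/mol. The blind forecast of 3.0 kcal/mol for the gap by which path 1 would lie below the other, both barriers taken in electronic energy above the reactant at its lowest located minimum at ωB97M-V/def2-TZVP//B3LYP-D3(BJ)/def2-SVP in the gas phase, came out 1.1 kcal/mol too large, which counts as a hit.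

How far apart do the two saddle points stand? In the calculation, the barrier in electronic energy above the reactant at its lowest located minimum at ωB97M-V/def2-TZVP//B3LYP-D3(BJ)/def2-SVP in the gas phase of path 2 lies 1.9 kcal/mol above that of path 1. Path 1 is favoured over path 2, of the paths computed.

A pair of energies leaves the structures of the two saddle points unseen. What has to be known there is how the silicon stands between its two carbons. One convention comes in at this point: by bond order is meant the Wiberg bond order in the IAO basis, at B3LYP-D3(BJ)/def2-SVP. In the optimised structure, Si8-C9 at the transition state of path 1, 2.14 Å, and Si8-C2, 2.16 Å, are about the same. For the other saddle point, Si8-C5 at the transition state of path 2, 2.16 Å, and Si8-C2, 2.18 Å, are about the same. Where on the path do these structures stand? The transition state is central in both paths. Does anything separate them in how far the bonds have come? The two paths are about the same in the Si8-C2 distance, the mean share of their change in bond order that the two forming and breaking bonds have made and the synchronicity, all at the transition state.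

What of the relaxed products? The reaction energy in electronic energy between the separate, relaxed molecules of the two sides at ωB97M-V/def2-TZVP//B3LYP-D3(BJ)/def2-SVP in the gas phase on path 2, 5.4 kcal/mol, is higher than that on path 1, 0.7 kcal/mol.

A last question: what do the barriers come to at the level that supplied the geometries? The barrier in electronic energy above the reactant at its lowest located minimum at B3LYP-D3(BJ)/def2-SVP in the gas phase on path 1, 14.7 kcal/mol, is lower than that on path 2, 17.2 kcal/mol.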